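Across `CC[S@@:7]([CH2:4][CH:2]=[CH2:9])=[O:6]>>CC[S:7][O:6][CH2:9][CH:2]=[CH2:4]`, the bond to be made is C9-O6 and the bond to be broken is C4-S7. As drawn, from left to right, this step is a [2,3]-sigmatropic rearrangement of an allylic sulfoxide or selenoxide (the Mislow-Evans type). The reactant, `[CH2:9]=[CH:2][CH2:4][S@@:7](=[O:6])CC`, is an open-chain sulfoxide. Its sulfur atom, S7, carries three groups as drawn: an ethyl group, the oxygen O6 through a double bond, and an allyl chain through C4. That chain consists of the methylene carbon C4, the methine carbon C2 and the terminal methylene carbon C9, with C2-C4 drawn as a single bond and C9-C2 as a double bond. S7 is drawn as a stereocentre with a defined configuration. O6 is bonded to S7 alone, and C9 bears two hydrogens besides its bond to C2. Along the connected atoms O6, S7, C4, C2 and C9, the oxygen and the terminal carbon are the two ends. C9-O6 forms as a new bond between those ends, and C4-S7 breaks, so the allyl chain is lost from sulfur at C4. Three further bonds change their order as drawn: C2-C4 rises to a double bond, while C9-C2 and S7-O6 each drop to a single bond. In the product, `[CH2:4]=[CH:2][CH2:9][O:6][S:7]CC`, a sulfenate ester and an isomer of the reactant, O6 bridges S7 and C9, and C4 is now the terminal methylene carbon of the alkene. The ethyl group stands on S7 on both sides of the arrow. S7, O6, C9, C2 and C4 are the reacting atoms, and at the saddle point they form a ring of five atoms. Both barriers count from the reactant at its lowest located minimum, at B3LYP-D3(BJ)/def2-SVP in the gas phase, with geometries and harmonic frequencies of that level; in this class one molecule passes through the saddle point. Zero-point energy is what a molecule's vibrations keep at absolute zero; a barrier takes in its change from starting point to saddle point. The barrier goes from 13.6 kcal/mol in electronic energy to 13.1 kcal/mol with zero-point energy: by -0.5 kcal/mol. 114 reactions counted for the class: a median correction of -0.7 kcal/mol, four in five between -1.0 kcal/mol and -0.5 kcal/mol. Taking 0.7 kcal/mol off the electronic barrier of each of these reactions gave the one with zero-point energy to within 0.3 kcal/mol in at least four cases in five: the margin to keep. 13.6 kcal/mol less 0.7 kcal/mol leaves 12.9 kcal/mol; computed: 13.1 kcal/mol; the gap, 0.2 kcal/mol, lies inside the margin. This step's electronic barrier is better taken from ωB97M-V/def2-TZVP, which on the same geometries gives 26.6 kcal/mol.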